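Two bonds have to be made in `Clc1cccc([N:5]=[N+:1]=[N-:2])c1.C[C:8]([N+](=O)[O-])=[CH2:9]>>C[C@@:8]1([N+](=O)[O-])[N:2]=[N:1][N:5](c2cccc(Cl)c2)[CH2:9]1`: N5-C9 and N2-C8. Take the left side of that arrow with me. In the azide `Clc1cccc([N:5]=[N+:1]=[N-:2])c1` you have a chain of three nitrogens: N5 carries the aromatic ring with its chlorine, N1 in the middle has the formal plus charge, and N2 at the open end has the formal minus charge. The chlorine sits meta to N5 on that ring. In the alkene `C[C:8]([N+](=O)[O-])=[CH2:9]`, C8 bears a methyl group and a nitro group, and C9 is the methylene end.

Now the right side. The product `C[C@@:8]1([N+](=O)[O-])[N:2]=[N:1][N:5](c2cccc(Cl)c2)[CH2:9]1` holds a ring of five atoms. Walk round it from C8 and you meet N2, N1, N5 and C9, and then C8 again. So N5, the nitrogen with the aromatic ring, ends up on the methylene carbon, and N2 ends up on the carbon with the methyl and nitro groups. C8 now has four different neighbours: the methyl carbon, the nitro nitrogen, N2 and C9, and the drawing fixes its configuration. Two bonds go the other way in the drawing: C9-C8 drops to a single bond, and N5-N1 drops to a single bond. The formal charges on N1 and N2 are gone from the drawing, and the nitro group on C8 stays as it was.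

The step drawn here, read from left to right, is a 1,3-dipolar cycloaddition of an azide to an alkene.

You need the terms of the account now. Keep in mind that what follows is electronic energy at B3LYP-D3(BJ)/def2-SVP in the gas phase wherever nothing else is named, with each barrier counted from the complex of the two partners. Also, by bond order is meant the Wiberg bond order in the IAO basis, by charge the IAO charge. The path runs in one stage.

Start at the reactant end. Keep your eyes on N5 and C9, and on N2 and C8: at 27% of the stretch of the path in which the bonds change the electronic energy at B3LYP-D3(BJ)/def2-SVP in the gas phase is 16.9 kcal/mol above the complex of the two partners, with N5-C9 at 2.24 Å (bond order 0.19), N2-C8 at 2.41 Å (0.13).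

Where does the transition state lie? The transition state lies at 45% of the stretch of the path in which the bonds change. How high does it stand? The climb comes out as a 19.9 kcal/mol barrier in electronic energy above the complex of the two partners at B3LYP-D3(BJ)/def2-SVP in the gas phase. Beside it stands a 22.1 kcal/mol barrier in electronic energy above the complex of the two partners at ωB97M-V/def2-TZVP//B3LYP-D3(BJ)/def2-SVP in the gas phase.

How far have the two forming bonds come there? The two forming bonds have made 36% of their change in bond order at the transition state, on average: by that measure (under 40% early, over 60% late) it is early; where it lies on the way, in per cent of the stretch, is another measure.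

Go on along the path and look at N5-C9 and N2-C8 once more: at 77% of the stretch of the path in which the bonds change the electronic energy at B3LYP-D3(BJ)/def2-SVP in the gas phase is 5.8 kcal/mol above the complex of the two partners, with N5-C9 at 1.70 Å (bond order 0.80), N2-C8 at 1.87 Å (0.69).

Careful: the point at 77% of that stretch is not the path's end: its energy stands 24.8 kcal/mol above the minimum at the product end of the path. The step has a reaction energy in electronic energy between the minima at the two ends of the path at B3LYP-D3(BJ)/def2-SVP in the gas phase that comes to -19.0 kcal/mol.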